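Straight from the drawing, `O[CH2:7][CH2:3][NH:6][CH:4]=[CH2:9]>>O[CH2:7][CH2:9]/[CH:4]=[NH+:6]\[CH2-:3]`: C7 is a methylene carrying the hydroxyl group, C3 is the methylene joining C7 to the amine nitrogen N6, N6 bears one hydrogen, and the vinyl group on N6 is made of C4, with one hydrogen, and C9, a terminal methylene.

In this step, as in every member of its class, a carbon-carbon bond forms, a carbon-carbon bond breaks, a carbon-nitrogen single bond becomes a double bond and a carbon-carbon double bond becomes a single bond; the members are steps that start from one molecule, all from a public data set and recomputed here. For the class it counts which bonds change and which of them share an atom, nothing else in the molecule; no member has more than 9 non-hydrogen atoms.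

The reactant is one open chain of six heavy atoms with no formal charge anywhere. Along that chain, N6 and C4 stand between C3 and C9, and the hydroxymethyl group, C7 with its oxygen, moves from the one end of this stretch to the other: C7-C3 breaks and C7-C9 forms. C4-C9 drops to a single bond. The product is again an open chain, and what is new in it is the carbon skeleton and the charges. The hydroxyl group now stands on a two-carbon piece, C7 and C9, attached to C4. C4 is drawn doubly bonded to the nitrogen, N6 bears a formal positive charge, and C3, with two hydrogens and the nitrogen as its one neighbour, is a methylene end bearing a formal negative charge.

Electronic energies in the gas phase, barriers from the minimum at the reactant end of the path; both levels on geometries from B3LYP-D3(BJ)/def2-SVP. From B3LYP/def2-SVP to B3LYP-D3(BJ)/def2-SVP this step's barrier goes from 77.0 kcal/mol to 75.2 kcal/mol: by -1.8 kcal/mol. Its class, 38 steps computed alike, has a median of -1.1 kcal/mol for that change, with eight of ten from -2.3 kcal/mol to +0.2 kcal/mol: this step lies inside that span. The class's median move, -1.1 kcal/mol, is smaller than the allowance, so it is the allowance that counts; the barrier at B3LYP-D3(BJ)/def2-SVP of a next step computed alike is estimated by its barrier at B3LYP/def2-SVP with the class's median added, give or take 1.3 kcal/mol: eight of ten or more of the counted steps lay inside. With nothing added this step's barriers at B3LYP/def2-SVP and at B3LYP-D3(BJ)/def2-SVP lie 1.8 kcal/mol apart; the class's median added gives a sum of 75.9 kcal/mol, 0.7 kcal/mol away: within the allowance. The 38 steps counted include this step.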